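Which bonds change in the step `N#CC[N:6]=[N+:9]=[N-:7].C/[CH:5]=[CH:4]/[N+](=O)[O-]>>C[C@H:5]1[N:6](CC#N)[N:9]=[N:7][C@@H:4]1[N+](=O)[O-]`, and how high is its barrier?

In this step N6-C5 forms, N7-C4 forms, N6-N9 drops to a single bond and C5-C4 drops to a single bond. In the azide, N6 carries the cyanomethyl group and is drawn double-bonded to the central N9, which bears the positive formal charge. N9 is drawn double-bonded to the terminal N7, which bears the negative formal charge. In the alkene, C5 carries the methyl group and C4 carries the nitro group; each keeps one hydrogen, and the two groups stand trans across the double bond as drawn. The two ends of the azide unit, N6 and N7, meet the two carbons of the alkene: N6 joins C5, the carbon with the methyl group, and N7 joins C4, the carbon with the nitro group.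

The product `C[C@@H:5]1[C@@H:4]([N+](=O)[O-])[N:7]=[N:9][N:6]1CC#N` holds a five-membered ring, read round as C5, N6, N9, N7, C4. There N6 is neutral and has three single bonds, to C5, to N9 and to the methylene of the cyanomethyl group. N9 and N7 share the one double bond of the ring, and the formal charges they bore are gone as drawn. At the saddle point the reacting atoms form a ring of five atoms. How high is the barrier of this step, and how far does that figure differ from one setting to another?

No structure was relaxed in a solvent: each number there rests on single points at the gas-phase geometries and is set against the gas phase; energies are electronic, at B3LYP-D3(BJ)/def2-SVP, the barrier counted from the complex of the two partners; 0.5 kcal/mol or less counts as about the same. The calculation finds a barrier of 19.4 kcal/mol in the gas phase. For acetonitrile, the conductor-like model lowers the barrier by 1.5 kcal/mol; SMD lowers it by 2.0 kcal/mol. The nitro group stays on C4 and the methyl group on C5 from reactant to product. For toluene, the conductor-like model lowers the barrier by 0.7 kcal/mol; SMD lowers it by 1.1 kcal/mol. The cyanomethyl group stays on N6 throughout the step. In the conductor-like model the barrier comes out 0.8 kcal/mol lower in acetonitrile than in toluene. By charge is meant the IAO charge. The labelled atoms are C4 and C5 of the alkene and N6, N9 and N7 of the azide unit as drawn: N6-C5 forms, N7-C4 forms, N6-N9 drops to a single bond, C5-C4 drops to a single bond, and N9-N7 is drawn double on both sides of the arrow. The labelled atoms bear 0.27 e less charge, whatever its sign, at the transition state than at the reactant end of the path. Take 100 steps computed alike whose labelled atoms bear over 0.10 e less charge, signs aside, at the transition state: acetonitrile in the conductor-like model lowers the barrier in 31 of them, leaves it about the same in 36 and raises it in 33; this step is among the 31 with the lower barrier; in SMD acetonitrile lowers this step's barrier.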